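Bonds to make and break in `CC(C)c1ccc[c:8]([N+:1]#[C-:7])c1>>CC(C)c1ccc[c:8]([C:7]#[N:1])c1`: C8-C7 forms, C8-N1 breaks. The step drawn here, read from left to right, is a rearrangement of an isocyanide to a nitrile. Note to self, start with the left side. The reactant is a benzene ring with two substituents, an isopropyl group and an isocyano group, and one ring carbon stands between the two ring carbons that carry them. Four ring hydrogens complete the ring. C8 is the ring carbon of the isocyano group, and that group hangs on the ring through nitrogen: C8 is bonded to N1. N1 is bonded to C7 by a triple bond. C7 is the terminal atom, with no further neighbour and no hydrogen. The drawing puts a formal plus on N1 and a formal minus on C7, so the molecule is neutral overall. The reacting atoms are three, C8, N1 and C7, in a row with N1 in the middle. One molecule stands on each side of the arrow, and no partner or reagent is drawn. Both sides hold the same atoms, so the two are isomers. The isopropyl group is on neither list of changing bonds, and its place on the ring is the same on both sides. N1 and C7 are joined by a triple bond on both sides of the arrow, and that link is on neither list either. New in the product is the bond C8-C7: the ring now carries a cyano group through carbon, C7 bears C8 and N1, N1 is the terminal atom, and the formal charges are gone.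

Both barriers count from the reactant at its lowest located minimum, at B3LYP-D3(BJ)/def2-SVP in the gas phase, with geometries and harmonic frequencies of that level; in this class one molecule passes through the saddle point. The energy that vibrations keep at absolute zero, the zero-point energy, differs between starting point and saddle point: that difference is added. A correction of -1.6 kcal/mol leads from 42.1 kcal/mol in electronic energy to 40.5 kcal/mol with zero-point energy. Four in five of 192 counted reactions of the class show a correction from -1.8 kcal/mol to -1.6 kcal/mol, median -1.6 kcal/mol. A margin of 0.2 kcal/mol around the electronic barrier less 1.6 kcal/mol took in at least four in five of these reactions: keep it for a further reaction. 42.1 kcal/mol less 1.6 kcal/mol leaves 40.5 kcal/mol; computed: 40.5 kcal/mol; the gap, 0.0 kcal/mol, lies inside the margin.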